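Let us put the step on the board: `c1(cn(c(=O)[nH]c1=O)[C@H]1C[C@@H]([C@](CO)([CH:7]=[CH2:1])O1)O)C.C1(CCCCC1)[C:2]#[N+:3][O-:4]>>O=c1[nH]c(n(cc1C)[C@H]1C[C@H](O)[C@@]([C@H:7]2[O:4][N:3]=[C:2](C3CCCCC3)[CH2:1]2)(CO)O1)=O`.

The forecaster thought that the vinyl group was unactivated, with only a quaternary sugar carbon on C7. It reasoned that the ring oxygen and the hydroxymethyl group on that carbon would have only a mild electronic effect. As drawn, the step is a cycloaddition of a nitrile oxide to a terminal alkene. The forecaster had the drawings, the bonds that change, the method and what was asked, and no number.

Let us stay with the drawing for a moment. Two bonds form, C1-C2 and C7-O4. As drawn, C1-C7 becomes single and C2-N3 drops to a double bond. The new ring of the product has five atoms.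

What shape should the transition state have? The forecaster expected C1-C2 to be clearly shorter than C7-O4 at the saddle. The forecaster reasoned that terminal C1 was accessible and that C2 was the better bonding partner. It thought that O4 would have a harder approach to C7 beside the quaternary centre. The forecaster judged that the cyclohexyl group sat too far from the forming bonds to matter greatly, but it was mistaken about the distance, as that group is bonded directly to C2.

How high should the barrier be? The forecaster reasoned from simple nitrile oxides adding to terminal alkenes. It pictured the two partners held together by dispersion and by a contact from a hydroxyl group or the ring amide hydrogen to the dipole oxygen. The forecaster argued that part of that attraction would be lost at the saddle point because O4 had to turn toward C7. It concluded that this loss would raise the barrier.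

Now we turn to the calculation.

Geometries and energies are those of a neural network potential named OrbMol v2. The potential was trained to match ωB97M-V/def2-TZVPD. Geometries and energies both carry a correction from a small network trained on related steps at the potential's target DFT level. Gas-phase electronic energy is meant, counted from the complex of both partners.

The step as a whole carries a reaction energy of -39.2 kcal/mol between the minima at either end. How high is the climb? Here we have a barrier of 21.8 kcal/mol. The blind guess of 16.0 kcal/mol for the barrier proved 5.8 kcal/mol too low. A single arrangement and conformer of the partners was followed, and a lower one is not ruled out.

Next we look at the bonds themselves. The charges and the Wiberg bond orders were computed with GFN2-xTB. The two new bonds stand at a C1-C2 bond order of 0.28 in the transition structure and a C7-O4 bond order of 0.19. The bonds of the partners show a C1-C7 bond order of 1.67, a C2-N3 bond order of 2.11 and an N3-O4 bond order of 1.34.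

For the distances we take the product as our yardstick, with C1-C2 of length 1.51 Å at the product end of the path and a C7-O4 distance of 1.44 Å at the path's end. At the saddle point the carbon-carbon contact shows a C1-C2 length of 2.13 Å in the transition state. The guess of 2.23 Å for C1-C2 lay 0.10 Å too long. The carbon-oxygen contact of the same structure shows a C7-O4 separation of 2.30 Å in the transition state. The guess of 2.40 Å for C7-O4 ended up 0.10 Å too long. The drawing leaves out a hydrogen bond from a hydroxyl hydrogen to O4, present at all three points.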